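The groups next to the metal come first, and the whole step is drawn here: `Cc1ccccc1OC(=O)c1sccc1S(=O)(=O)Nc1onc(C)[c:6]1[Br:3].[Cu:4]<-1(<-[NH:2](C)CC[NH]1C)[N:5]1CCCC1=[O:1]>>[Cu:4]<-1([c:6]2c(onc2C)NS(=O)(c2c(C(Oc3ccccc3C)=O)scc2)=O)([N:5]2C(=[O:1])CCC2)([Br:3])<-[NH:2](CC[NH]1C)C`. At the start Cu4 carries dimethylethylenediamine and a deprotonated pyrrolidinone. The partner is an isoxazole ring that carries Br3 on C6 and a sulfonamide nitrogen on the neighbouring ring carbon, and the sulfonyl group of that sulfonamide leads to a thiophene bearing a tolyl ester. What happens here is an oxidative addition of an aryl halide to a neutral copper complex. As the drawing has it, Cu4-C6 and Cu4-Br3 form, and C6-Br3 breaks. Behind the structures and energies stands a neural network potential, OrbMol v2. The complex was taken as a singlet at all three points. At the start the two drawn molecules lie together as one complex. At the start the aryl halide lies beside the complex and is not bound to Cu4, so the barrier holds its whole approach.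

The forecaster had the structures, the type of step, the method and a remark on the start, but no number. The forecaster reasoned that the neutral diamine and the strongly donating lactam nitrogen N5 made Cu4 fairly electron-rich, and that this anionic donor was what allowed the insertion at all, by lifting the filled metal orbitals that had to push into the antibonding orbital of C6-Br3. It judged, however, that copper held its d electrons tightly, and that giving them up cost much more than for a heavier metal of the nickel group. It reasoned that the isoxazole ring was fairly electron-rich at C6, that the ring oxygen and nitrogen and the distant sulfonyl group helped only a little, and that the neighbouring groups added some crowding. It expected the start to be held by hydrogen bonds from the diamine and the acidic sulfonamide hydrogen to the lactam oxygen O1, and it reasoned that losing them on the way up added to the barrier. The forecaster judged the product a crowded metal centre with weak bonds, clearly uphill, with the new aryl and bromide bonds recovering part of the cost. It expected a fairly late saddle point shared among Cu4, C6 and Br3, with Cu4-C6 almost formed and C6-Br3 well stretched.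

The calculation begins with the breaking bond. At the transition state C6-Br3 comes to 2.15 Å; it is 1.86 Å in the first minimum and 2.99 Å in the second minimum. At the transition state Cu4-C6 is 2.04 Å, in the second minimum 1.88 Å, and at the saddle point Cu4-Br3 is 2.39 Å, in the second minimum 2.35 Å. At the saddle point the angle C6-Cu4-Br3 is 57°, in the second minimum 89°, and the angle N5-Cu4-C6 is 97° at the saddle point and 85° in the second minimum. In the end structure Cu4 carries C6, Br3, N5 and both diamine nitrogens. Cu4-N5 runs from 1.98 Å at the saddle point to 1.88 Å in the second minimum. OrbMol v2 aims to copy ωB97M-V/def2-TZVPD; a small network taught at this level on similar steps corrected the electronic energies. H2 sits on a diamine nitrogen and O1 is the carbonyl oxygen of the lactam. The distance H2···O1 reads 1.9 Å at the saddle point, against 3.4 Å in the first minimum and 2.0 Å in the second minimum. For H2, the guess of a hydrogen bond to O1 that is present at the start and lost on the way up did not hold. Gas-phase electronic energy is meant, measured from the first minimum. The calculation returns a climb of 22.1 kcal/mol to the saddle point. Only one starting conformer and arrangement of the partners was followed. Counted from the start, the final form is 10.5 kcal/mol higher. The remaining steps of the cycle were not computed.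

For the barrier the forecast came to 31.0 kcal/mol, 8.9 kcal/mol too high. On end minus start the forecaster gave 17.0 kcal/mol, which is 6.5 kcal/mol too high. The guess of 1.98 Å for Cu4-C6 at the transition state proved 0.06 Å too short, and the guess of 2.25 Å for C6-Br3 at the saddle point was 0.10 Å too long. Copper holds one nitrogen of the chelating ligand only loosely at the end of this step.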